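What can be trusted before any calculation? The drawing: `C/[C:5](=[CH:7]\COC[CH:2]=[CH2:4])[CH:6]=[CH2:9]>>C[C:5]1=[CH:6][CH2:9][CH2:4][C@H:2]2COC[C@@H:7]21`. C5 carries a methyl group and stands between C7 and C6. C7 holds a methylene group that leads through the ether oxygen to a second methylene group and on to C2. C9 and C4 are methylene ends. The drawn product holds a six-membered ring fused to a five-membered ring that contains the oxygen.

The step drawn here, read from left to right, is an intramolecular Diels-Alder reaction.

Which bonds have to change? Two bonds form, C7-C2 and C9-C4. C5-C6 rises to a double bond, while C7-C5, C6-C9 and C2-C4 each drop to a single bond. The ring fusion at the saddle point in question is trans.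

How high should the climb be? The forecaster reasoned that the methyl group on C5 should lower the barrier somewhat. It reasoned that the unactivated alkene would give no real electronic push. The forecaster judged the step to be thermal and unactivated. The forecaster expected the tether to pre-organize the two ends and ease the approach to the saddle point. The forecaster thought that the trans path would need a stretched saddle point and would sit a little high. How far down should the step end? The forecaster reasoned that trading two pi bonds for two sigma bonds should release a great deal of energy. It also reasoned that the trans-fused bicycle and the lost conjugated diene should take a part of that back.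

Any number needs its terms fixed: the level is ωB97M-V/def2-TZVP//B3LYP-D3(BJ)/def2-SVP in the gas phase, the energies are given in electronic energy and a barrier is counted from the reactant at its lowest located minimum, unless something else is named. Now the height itself: the calculation gives a barrier that comes to 27.5 kcal/mol above the reactant at its lowest located minimum, in electronic energy at ωB97M-V/def2-TZVP//B3LYP-D3(BJ)/def2-SVP in the gas phase. The blind forecast of 26.0 kcal/mol for the barrier in electronic energy above the reactant at its lowest located minimum at ωB97M-V/def2-TZVP//B3LYP-D3(BJ)/def2-SVP in the gas phase came out 1.5 kcal/mol too low, which counts as a hit.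

But which barrier is meant? Counting the zero-point energy brings a barrier that comes to 27.7 kcal/mol above the reactant at its lowest located minimum, in electronic energy with zero-point energy at ωB97M-V/def2-TZVP//B3LYP-D3(BJ)/def2-SVP in the gas phase. The enthalpy of activation is the heat content of the saddle point minus that of the reactant, with zero-point and thermal vibrational energy included. For that quantity there is a barrier that comes to 26.6 kcal/mol above the reactant at its lowest located minimum, in enthalpy at ωB97M-V/def2-TZVP//B3LYP-D3(BJ)/def2-SVP in the gas phase. Free energy is next, with a barrier that comes to 29.9 kcal/mol above the reactant at its lowest located minimum, in free energy (harmonic, 1 atm) at ωB97M-V/def2-TZVP//B3LYP-D3(BJ)/def2-SVP in the gas phase. What of the low modes? Their other treatment brings a barrier that comes to 29.2 kcal/mol above the reactant at its lowest located minimum, in free energy (low modes after Grimme, 1 atm) at ωB97M-V/def2-TZVP//B3LYP-D3(BJ)/def2-SVP in the gas phase. Changing the standard state yields a barrier that comes to 29.9 kcal/mol above the reactant at its lowest located minimum, in free energy (harmonic, 1 M) at ωB97M-V/def2-TZVP//B3LYP-D3(BJ)/def2-SVP in the gas phase and a barrier that comes to 29.2 kcal/mol above the reactant at its lowest located minimum, in free energy (low modes after Grimme, 1 M) at ωB97M-V/def2-TZVP//B3LYP-D3(BJ)/def2-SVP in the gas phase.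

How much rests on the method? Level after level on the same structures (the saddle point and the minima on both sides, from B3LYP-D3(BJ)/def2-SVP), the barrier in electronic energy above the reactant at its lowest located minimum in the gas phase reads 22.8 kcal/mol at B3LYP-D3(BJ)/def2-SVP, 25.1 kcal/mol at B3LYP-D3(BJ)/def2-TZVP, 28.1 kcal/mol at ωB97X-D/6-311+G(d,p) and 27.5 kcal/mol at ωB97M-V/def2-TZVP. Against the geometry's own level, in electronic energy in the gas phase, the change from B3LYP-D3(BJ)/def2-SVP to B3LYP-D3(BJ)/def2-TZVP//B3LYP-D3(BJ)/def2-SVP raises the barrier, counted from the reactant at its lowest located minimum, by 2.3 kcal/mol. With a different functional and basis set, in electronic energy in the gas phase, the change from B3LYP-D3(BJ)/def2-SVP to ωB97X-D/6-311+G(d,p)//B3LYP-D3(BJ)/def2-SVP raises the barrier, counted from the reactant at its lowest located minimum, by 5.3 kcal/mol.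

Where does the step lead? The path has a reaction energy of -41.7 kcal/mol between the minima at the two ends of the path, in electronic energy at ωB97M-V/def2-TZVP//B3LYP-D3(BJ)/def2-SVP in the gas phase. It also carries a reaction energy of -38.8 kcal/mol between the minima at the two ends of the path, in electronic energy at B3LYP-D3(BJ)/def2-SVP in the gas phase. The step has a reaction energy of -37.5 kcal/mol between the reactant and the product, each at its lowest located minimum, in electronic energy at ωB97M-V/def2-TZVP//B3LYP-D3(BJ)/def2-SVP in the gas phase. The blind forecast of -37.0 kcal/mol for the reaction energy in electronic energy between the reactant and the product, each at its lowest located minimum at ωB97M-V/def2-TZVP//B3LYP-D3(BJ)/def2-SVP in the gas phase came out 0.5 kcal/mol too high, which counts as a hit.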